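The forecaster thought first of a fragmentation of the propyl chain, with several bond changes expected to happen in one event. The reactant is `[H]/N=C(/N)C(=C)OCCC`, and the products are `[H]/N=C(/N)C1(C)CO1` and `C=C`. With labels on the reacting atoms, the reaction is `[H]/N=C(/N)[C:3](O[CH2:8][CH2:9][CH3:7])=[CH2:5]>>[H]/N=C(/N)[C:3]1([CH3:5])O[CH2:8]1.[CH2:7]=[CH2:9]`.

What the drawn structures require can be read directly. In the reactant, H7 sits on the terminal carbon C7 of the propyl group, and C8 is the methylene carbon bonded to the ether oxygen. In the product, the former H7 sits on C5, which has become a methyl carbon. C5-H7 forms and C7-H7 breaks. C8-C3 forms, so that C3, the oxygen and C8 make a ring of three atoms. C8-C9 breaks. C9-C7 rises to a double bond, and C3-C5 drops to a single bond. The six reacting atoms H7, C7, C9, C8, C3 and C5 make up a ring at the saddle point.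

The forecaster judged the required arrangement to be awkward. It reasoned that the amidine group and the ether oxygen could give some help, but that this help would not make up for the loss of the conjugated enol ether and the cost of the small ring. The products were therefore expected to lie above the reactant in energy. From that, the forecaster inferred a late transition state. In such a saddle point H7 should be stretched away from C7 and drawn toward C5, and the new bond from C8 to C3 should be substantially made. The forecaster argued that a barrier of this kind should approach the cost of cleaving ordinary bonds, with only partial recovery expected from the new ones.

The geometry at the saddle point comes first. The calculation gives lengths of 1.46 Å for C5-H7 and 1.81 Å for C8-C3 and 1.30 Å for C7-H7 and 2.20 Å for C8-C9 at the transition state. A statement of method is needed for what follows on bonding: the bond orders are of Wiberg's kind, in the IAO basis and the charges are IAO charges, at B3LYP-D3(BJ)/def2-SVP on the data set's geometries. For the hydrogen transfer the calculation gives a C7-H7 bond order of 0.54 at the transition state and a C5-H7 bond order of 0.39. On these two bonds: at the transition state, C7-H7 and C5-H7 are about equally far along. For the carbon skeleton it gives a C8-C9 bond order of 0.44 at the transition state and a C8-C3 bond order of 0.50. On this pair: at the transition state, C8-C9 and C8-C3 are about equally far along. The two bonds that change in order only show a C9-C7 bond order of 1.36 at the transition state and a C3-C5 bond order of 1.34. On the four bonds as a group: the four forming and breaking bonds have made 48% of their change in bond order on average.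

The energies need their convention stated: what follows is electronic energy at B3LYP-D3/TZVP in the gas phase wherever nothing else is named, with each barrier counted from the reactant as the data set optimised it on its own. Bond orders and charges are ours, at B3LYP-D3(BJ)/def2-SVP on the geometries of the RGD1 data set; the energies are that set's own, at B3LYP-D3/TZVP; the set assigned the saddle point to this reaction with a trained classifier, and it reports no path followed from it at a DFT level. The calculation gives a barrier of 94.2 kcal/mol in electronic energy at B3LYP-D3/TZVP in the gas phase (above the reactant as the data set optimised it on its own). Between the two sides it gives a 31.1 kcal/mol reaction energy in electronic energy at B3LYP-D3/TZVP in the gas phase (between the molecules of the two sides, each as the data set optimised it on its own). For the back reaction it gives a reverse barrier in electronic energy at B3LYP-D3/TZVP in the gas phase (above the separate products, each as the data set optimised it on its own) that comes to 63.0 kcal/mol.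

The verdicts can now be taken item by item. On the barrier: the blind forecast of 75.0 kcal/mol for the barrier in electronic energy at B3LYP-D3/TZVP in the gas phase (above the reactant as the data set optimised it on its own) lies 19.2 kcal/mol under the calculated value. On the position of the saddle point: the blind forecast that the transition state would be late does not hold: the saddle point is central. On the ring-closing bond: the blind forecast of 2.05 Å for C8-C3 at the transition state is 0.24 Å longer than the calculated value. On the bond that gives up the hydrogen: the forecast of 1.58 Å for C7-H7 is 0.28 Å longer than the calculated value.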